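`C[N+:7](=[CH2:1])[C-:9](C(=O)C(F)(F)F)[C:5](C(F)(F)F)=[O:6]`

The bonds at stake are C1-O6, N7-C1, C5-O6 and C9-C5, in this reaction: `C[N+:7](=[CH2:1])[C-:9](C(=O)C(F)(F)F)[C:5](C(F)(F)F)=[O:6]>>C[N:7]1[CH2:1][O:6][C:5](C(F)(F)F)=[C:9]1C(=O)C(F)(F)F`.

The step drawn here, read from left to right, is a ring closure of an acyl azomethine ylide to a 4-oxazoline.

The reactant is an open chain with a formal positive charge on N7 and a formal negative charge on the neighbouring C9. N7 carries a methyl group, a single bond to C9 and a double bond to the methylene carbon C1, whose only other partners are its two hydrogens. C9 holds two trifluoroacetyl groups, and the carbonyl carbon of one of them is C5, double-bonded to O6 and bearing a trifluoromethyl group.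

The new bond C1-O6 forms between the methylene carbon and the carbonyl oxygen. N7-C1 drops to a single bond, C5-O6 drops to a single bond, and C9-C5 rises to a double bond. The product is a neutral five-membered ring, read round as N7, C1, O6, C5 and C9, with both formal charges gone. In that ring C1 is a methylene carbon between nitrogen and oxygen, and N7 is an amine nitrogen with three single bonds. The one double bond of the ring, C9-C5, has N7 and the second trifluoroacetyl group on C9, and O6 and the trifluoromethyl group on C5.

Every barrier is taken from the reactant at its lowest located minimum; every barrier here is an electronic energy at B3LYP-D3(BJ)/def2-SVP; the structures are the gas-phase ones throughout, and a solvent model is laid on them in single-point calculations. For this step a barrier of 2.9 kcal/mol in the gas phase stands beside one of 4.8 kcal/mol in a conductor-like polarizable continuum model of toluene: a change of +1.9 kcal/mol. Among the steps counted for the class, 43 in all, the barrier shifts by a median of +0.6 kcal/mol, in eight of ten steps by +0.2 kcal/mol to +1.0 kcal/mol; this step belongs to those counted and lies above that span. If a further step of this class is in question, add 0.6 kcal/mol to the value in the gas phase, and the result estimates that step's barrier in the conductor-like model of toluene; the margin on that is 0.4 kcal/mol (so far does the span reach from its median); the margin is as wide as the shift scatters in the class and says nothing of a model's accuracy; with 0.4 kcal/mol of margin on 0.6 kcal/mol, eight cases of ten share the sign of the shift, while its size runs from +0.2 kcal/mol to +1.0 kcal/mol. With this step's own numbers the rule reads 2.9 kcal/mol plus 0.6 kcal/mol, or 3.5 kcal/mol, beside 4.8 kcal/mol computed in the conductor-like model of toluene, so that 1.3 kcal/mol lies between the two, outside the margin; had nothing been added, 1.9 kcal/mol would lie between the two.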